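What does the transition state of `[CH:1]#[N+:4][S-:9].COC(=O)[C:6]#[C:2]c1ccccc1>>COC(=O)[c:6]1[cH:1][n:4][s:9][c:2]1-c1ccccc1` look like, and what does it cost to get there?

The forecaster pictured a reactive, high-energy dipole meeting a triple bond. Let us read the drawing with that thought beside us. Partner A is `[CH:1]#[N+:4][S-:9]`, which bears C1, N4 and S9, and partner B is `COC(=O)[C:6]#[C:2]c1ccccc1`, which bears C2 and C6. In partner A, C1 carries one hydrogen and is triply bonded to N4, which bears a formal plus charge, and S9 at the far end bears a formal minus charge. In partner B, C6 carries the ester group, C2 carries the phenyl ring, and a triple bond joins them. Two bonds form, C1-C6 and S9-C2. The product is drawn with a five-membered ring.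

The step drawn here, read from left to right, is a 1,3-dipolar cycloaddition of a nitrile sulfide to an alkyne.

Now you can follow the reasoning from the structures. The forecaster reasoned that the ester should make the alkyne a good partner for such a dipole. It expected this pairing to keep the barrier down. The forecaster expected a strongly exothermic step because a new ring and two sigma bonds would be gained. It concluded that the transition state should resemble the reactants and lie early on the path. It inferred that both forming bonds should be long there. The forecaster reasoned that a large sulfur atom should start to bond at longer range, while the carbon end should have to come closer.

Let us walk through the calculation, beginning with the geometry. The way from the two molecules to the ring passes through a saddle point with a single imaginary frequency of 311i cm-1, and the path has a single stage. To get a scale for the contacts, look at the finished ring: the path ends with C1-C6 at 1.44 Å at the product end of the path and S9-C2 at 1.74 Å. Now step back along the path to the saddle point itself. There the optimised structure has C1-C6 at 2.31 Å at the transition state. The forecast of 2.25 Å for C1-C6 was 0.06 Å too short, which counts as a hit. Look next at the sulfur side, where the structure has S9-C2 at 2.95 Å. The forecast of 2.50 Å for S9-C2 was 0.45 Å too short.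

With the geometry in hand, we can ask about energy. Barriers are counted from the separated molecules; unless something else is named they are given in electronic energy, in the gas phase, at B3LYP-D3(BJ)/def2-TZVP//B3LYP-D3(BJ)/def2-SVP. Between the two ends of the path the calculation places a reaction energy in electronic energy between the separate, relaxed molecules of the two sides at B3LYP-D3(BJ)/def2-TZVP//B3LYP-D3(BJ)/def2-SVP in the gas phase that comes to -82.7 kcal/mol. The climb can be taken apart into the distortion of each partner and the interaction between them. The 8.6 kcal/mol of electronic energy to distort partner A, the 9.5 kcal/mol of electronic energy to distort partner B and the electronic interaction energy of -14.1 kcal/mol between them add up to the barrier of 4.0 kcal/mol in electronic energy above the separated molecules at B3LYP-D3(BJ)/def2-SVP in the gas phase. Under the convention given above, the step comes with a barrier in electronic energy above the separated molecules at B3LYP-D3(BJ)/def2-TZVP//B3LYP-D3(BJ)/def2-SVP in the gas phase that comes to 7.0 kcal/mol. The blind forecast of 11.0 kcal/mol for the barrier in electronic energy above the separated molecules at B3LYP-D3(BJ)/def2-TZVP//B3LYP-D3(BJ)/def2-SVP in the gas phase was 4.0 kcal/mol too high.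

You may also want to look at the frontier orbitals of the two molecules. Partner A shows the HOMO of partner A at -6.3 eV at B3LYP-D3(BJ)/def2-SVP and the LUMO of partner A at -0.7 eV at B3LYP-D3(BJ)/def2-SVP. Partner B shows the HOMO of partner B at -6.9 eV at B3LYP-D3(BJ)/def2-SVP and the LUMO of partner B at -1.9 eV at B3LYP-D3(BJ)/def2-SVP. The gap from the HOMO of partner B to the LUMO of partner A at B3LYP-D3(BJ)/def2-SVP, 6.2 eV, is larger than the gap from the HOMO of partner A to the LUMO of partner B at B3LYP-D3(BJ)/def2-SVP, 4.3 eV.

The remaining question is how far the bonds have come at the saddle point. The bond orders are of Wiberg's kind, in the IAO basis and the charges are IAO charges, at B3LYP-D3(BJ)/def2-SVP. For the forming bonds, the bond order of C1-C6 at the transition state, 0.21, and that of S9-C2, 0.17, are about the same. The two triple bonds of the drawing show a bond order of 2.30 for C1-N4 at the transition state and a bond order of 2.45 for C6-C2. The charges on the reacting atoms are best read in pairs, reactant end beside saddle point. S9 has -0.11 e on S9 at the reactant end of the path and 0.00 e on S9 at the transition state. C6 has -0.12 e on C6 at the reactant end of the path and -0.15 e on C6 at the transition state. Now put the progress of the new bonds into figures. C1-C6 stands at 17% of its change in bond order, and S9-C2 stands at 14% of its change in bond order. On average the two forming bonds stand at 15% of their change in bond order. At the transition state, C1-C6 and S9-C2 are about equally far along, and the calculation assigns a synchronicity of 0.93 at the transition state. On the position of the saddle point along the path, the blind forecast that the transition state would be early holds: the transition state is early. On the same geometries the more reliable ωB97M-V/def2-TZVP gives this step a barrier of 9.0 kcal/mol and a reaction energy of -91.6 kcal/mol.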